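Which way round does the nitrile oxide add to a cyclopropene that carries a methyl group on one end of its double bond?

The two starting molecules are `C[C:7]#[N+:1][O-:2]` and `C[C:3]1=[CH:4]C1`. The nitrile oxide has two reactive ends, the carbon C7 and the oxygen O2, with N1 between them. The cyclopropene has two alkene carbons in its three-membered ring: C3 carries the methyl group, C4 carries a hydrogen. Each end of the dipole has to find one alkene carbon, and there are two ways to pair them.

In the methyl-bearing carbon at oxygen path, written out as `C[C:7]#[N+:1][O-:2].C[C:3]1=[CH:4]C1>>C[C:7]1=[N:1][O:2][C@@:3]2(C)C[C@@H:4]12`, C7-C4 forms and O2-C3 forms. The methyl-bearing carbon then sits next to the ring oxygen in `CC1=NO[C@@]2(C)C[C@@H]12`. In the methyl-bearing carbon at carbon path, `C[C:7]#[N+:1][O-:2].C[C:3]1=[CH:4]C1>>C[C:7]1=[N:1][O:2][C@H:4]2C[C@@:3]12C`, C7-C3 forms and O2-C4 forms, and the product is `C[C:7]1=[N:1][O:2][C@H:4]2C[C@@:3]12C`. In both paths the triple bond C7-N1 drops to a double bond and the alkene bond between C3 and C4 drops to a single bond. In both, the reacting atoms form a ring of five atoms at the transition state.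

The open questions are plain ones. How far have the new bonds come at each transition state? How evenly do the bond changes run? How high is each barrier, and how large is the gap?

To begin with the bonds: bond orders are Wiberg bond orders in the IAO basis, at B3LYP-D3(BJ)/def2-SVP. For the pairing that puts oxygen on the substituted carbon, C7-C4 has made 23% of its change in bond order at the transition state of the methyl-bearing carbon at oxygen path, and O2-C3 has made 17% of its change in bond order. Turning to the other pairing, C7-C3 has made 23% of its change in bond order at the transition state of the methyl-bearing carbon at carbon path, and O2-C4 has made 19% of its change in bond order. As for the order of events there, at the transition state of the methyl-bearing carbon at carbon path, C7-C3 and O2-C4 are about equally far along. On where the saddle points lie along the way, the transition state is early in both paths.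

Now the heights. A word on the bookkeeping: energies are given in electronic energy at ωB97M-V/def2-TZVP//B3LYP-D3(BJ)/def2-SVP in the gas phase, unless something else is named, and a barrier is counted from the separated molecules. With the separated nitrile oxide and cyclopropene as the common starting point, from the methyl-bearing carbon at oxygen path to the methyl-bearing carbon at carbon path the barrier in electronic energy above the separated molecules at ωB97M-V/def2-TZVP//B3LYP-D3(BJ)/def2-SVP in the gas phase goes up by 2.2 kcal/mol, from 10.6 kcal/mol to 12.8 kcal/mol. The verdict of the calculation is that the methyl-bearing carbon at oxygen path is favoured over the methyl-bearing carbon at carbon path, of the paths computed.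

What sets the two transition states apart? Looking at the overall progress of the new bonds, the mean share of their change in bond order that the two forming bonds have made at the transition state of the methyl-bearing carbon at oxygen path, 20%, and that at the transition state of the methyl-bearing carbon at carbon path, 21%, are about the same. Looking at how evenly the bond changes run, the synchronicity at the transition state of the methyl-bearing carbon at oxygen path, 0.85, is smaller than that at the transition state of the methyl-bearing carbon at carbon path, 0.91.

What about the products themselves? Both keep the three-membered ring, now fused to a new five-membered ring. In the computed energies, the reaction energy in electronic energy between the separate, relaxed molecules of the two sides at ωB97M-V/def2-TZVP//B3LYP-D3(BJ)/def2-SVP in the gas phase on the methyl-bearing carbon at oxygen path, -74.0 kcal/mol, is lower than that on the methyl-bearing carbon at carbon path, -71.8 kcal/mol.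

One last check is how the gap looks at the level used for the geometries, where the barrier in electronic energy above the separated molecules at B3LYP-D3(BJ)/def2-SVP in the gas phase on the methyl-bearing carbon at carbon path, 8.8 kcal/mol, is higher than that on the methyl-bearing carbon at oxygen path, 6.8 kcal/mol.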